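Which bonds have to be made and which broken to get through `O=c1o[cH:7][cH:3][cH:2][c:5]1Cl.COB(OC)[C:6]#[CH:4]>>COB(OC)[C:6]1=[CH:4][C@@H:7]2OC(=O)[C@@:5]1(Cl)[CH:2]=[CH:3]2`?

Two bonds have to be made, C5-C6 and C7-C4. As drawn, from left to right, this step is a Diels-Alder reaction of a 2-pyrone with an alkyne. Let us take the molecules one at a time. The first molecule is a ring of carbons with a single ring oxygen. Starting from the ring oxygen, the atoms run C7, C3, C2, C5 and then the carbonyl carbon, which closes back onto that oxygen. C7, C3 and C2 each carry a hydrogen, and C5 carries the chlorine. Written with alternating bonds, the ring has double bonds at C5-C2 and C3-C7 and a single bond at C2-C3.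

The other molecule is an alkyne with its triple bond at C6-C4. C6 carries a boron atom, which in turn bears two methoxy groups, and C4 carries a hydrogen.

On the product side, the new bond C5-C6 joins the chlorine-bearing carbon to the boron-bearing carbon, and the new bond C7-C4 joins the carbon beside the ring oxygen to the hydrogen-bearing end of the alkyne. C5-C2 and C3-C7 each drop to a single bond, and C2-C3 rises to a double bond. C6-C4 is a double bond in the product. No drawn bond breaks. C5 and C7 are the bridgeheads of a bicycle with three bridges of two atoms each: C6 and C4, C2 and C3, and the carbonyl carbon with the ring oxygen. Both bridgeheads are drawn as stereocentres.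

A reaction energy is the difference between the separate, relaxed molecules of the two sides; the energies are electronic, in the gas phase; both levels are run on one set of geometries, from B3LYP-D3(BJ)/def2-SVP. This step's reaction energy is -29.6 kcal/mol at M06-2X/def2-TZVP and -34.4 kcal/mol at ωB97M-V/def2-TZVP: a shift of -4.8 kcal/mol. In this class, with 389 steps counted, the shift has its median at -4.9 kcal/mol; -5.9 kcal/mol to -4.3 kcal/mol holds eight of ten; this step, one of those counted, lies inside that span. Given a further step of the class, the reaction energy at ωB97M-V/def2-TZVP is estimated as the one at M06-2X/def2-TZVP less 4.9 kcal/mol; the margin is 1.0 kcal/mol, that span's farthest reach from its median; such a margin covers the move from one level to the other and says nothing of the error left at the second. This step by the rule: -29.6 kcal/mol less 4.9 kcal/mol comes to -34.5 kcal/mol, against -34.4 kcal/mol at ωB97M-V/def2-TZVP; 0.1 kcal/mol apart, inside the margin.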